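One bond has to form and one has to break: in `c1ccc(-c2c[c:2]([O:1][CH2:9][CH:10]=[CH2:7])[cH:11][cH:8][cH:3]2)cc1>>C1=C(c2ccccc2)[CH:3]=[CH:8][C@H:11]([CH2:7][CH:10]=[CH2:9])[C:2]1=[O:1]`, C11-C7 forms and O1-C9 breaks.

I read the left side. O1 sits on C2, in the ring that carries the phenyl group. O1 also holds a three-carbon chain through C9. C9 is joined to C10, and C10 is double-bonded to C7. C11 is a ring neighbour of C2. So C7, the terminal carbon of the chain, is the atom that has to reach C11.

The step drawn here, read from left to right, is a Claisen-type [3,3]-sigmatropic rearrangement of an allyl vinyl or allyl aryl ether, sulfide or amine.

Now the right side. C2-O1 rises to a double bond. C9-C10 rises to a double bond, and C10-C7 drops to a single bond. In the ring, C8-C3 rises to a double bond, while C11-C2 and C11-C8 drop to single bonds. C11 ends up holding a hydrogen and the chain, now attached through C7.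

I fix the structures next. The saddle point and the minima on both sides were optimised at B3LYP-D3(BJ)/def2-SVP in the gas phase. At the saddle point, six of the eight labelled atoms form a ring, and that ring is a chair. Every other level is a single point on those structures.

So what do I want to know? How high is the barrier at the geometry's own level? What does each other level give for this same saddle point? What happens at the product end? How large is each shift?

Unless the sentence names something else, read every energy as electronic energy at B3LYP-D3(BJ)/def2-SVP in the gas phase and every barrier as measured from the reactant at its lowest located minimum.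

I start at home. The calculation gives a 34.8 kcal/mol barrier above the reactant at its lowest located minimum, in electronic energy at B3LYP-D3(BJ)/def2-SVP in the gas phase. Changing only the basis set gives a 32.8 kcal/mol barrier above the reactant at its lowest located minimum, in electronic energy at B3LYP-D3(BJ)/6-31G(d)//B3LYP-D3(BJ)/def2-SVP in the gas phase.

Then I open a new functional, with three basis sets in a row. With the opening one I have a 41.9 kcal/mol barrier above the reactant at its lowest located minimum, in electronic energy at M06-2X/6-31G(d)//B3LYP-D3(BJ)/def2-SVP in the gas phase. The second brings a 40.2 kcal/mol barrier above the reactant at its lowest located minimum, in electronic energy at M06-2X/6-311+G(d,p)//B3LYP-D3(BJ)/def2-SVP in the gas phase. The third brings a 41.7 kcal/mol barrier above the reactant at its lowest located minimum, in electronic energy at M06-2X/def2-TZVP//B3LYP-D3(BJ)/def2-SVP in the gas phase. A last functional remains, with one basis set. It gives a 36.0 kcal/mol barrier above the reactant at its lowest located minimum, in electronic energy at PBE0-D3(BJ)/def2-TZVP//B3LYP-D3(BJ)/def2-SVP in the gas phase.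

Now the other end of the path, in the same order. I begin again at home and write down a reaction energy of 10.3 kcal/mol between the reactant and the product, each at its lowest located minimum, in electronic energy at B3LYP-D3(BJ)/def2-SVP in the gas phase. Changing only the basis set gives a reaction energy of 9.4 kcal/mol between the reactant and the product, each at its lowest located minimum, in electronic energy at B3LYP-D3(BJ)/6-31G(d)//B3LYP-D3(BJ)/def2-SVP in the gas phase. The new functional opens with a reaction energy of 12.2 kcal/mol between the reactant and the product, each at its lowest located minimum, in electronic energy at M06-2X/6-31G(d)//B3LYP-D3(BJ)/def2-SVP in the gas phase. Its second basis set brings a reaction energy of 10.6 kcal/mol between the reactant and the product, each at its lowest located minimum, in electronic energy at M06-2X/6-311+G(d,p)//B3LYP-D3(BJ)/def2-SVP in the gas phase. Its third brings a reaction energy of 12.3 kcal/mol between the reactant and the product, each at its lowest located minimum, in electronic energy at M06-2X/def2-TZVP//B3LYP-D3(BJ)/def2-SVP in the gas phase. I close this list with a reaction energy of 9.3 kcal/mol between the reactant and the product, each at its lowest located minimum, in electronic energy at PBE0-D3(BJ)/def2-TZVP//B3LYP-D3(BJ)/def2-SVP in the gas phase.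

Back to the saddle point, and to the shifts, level by level. I take the basis set change at home: going from B3LYP-D3(BJ)/def2-SVP to B3LYP-D3(BJ)/6-31G(d)//B3LYP-D3(BJ)/def2-SVP, in electronic energy in the gas phase, lowers the barrier, counted from the reactant at its lowest located minimum, by 2.0 kcal/mol. I note the new functional in its three forms. Going from B3LYP-D3(BJ)/def2-SVP to M06-2X/6-31G(d)//B3LYP-D3(BJ)/def2-SVP, in electronic energy in the gas phase, raises the barrier, counted from the reactant at its lowest located minimum, by 7.1 kcal/mol. Next, going from B3LYP-D3(BJ)/def2-SVP to M06-2X/6-311+G(d,p)//B3LYP-D3(BJ)/def2-SVP, in electronic energy in the gas phase, raises the barrier, counted from the reactant at its lowest located minimum, by 5.4 kcal/mol. Then, going from B3LYP-D3(BJ)/def2-SVP to M06-2X/def2-TZVP//B3LYP-D3(BJ)/def2-SVP, in electronic energy in the gas phase, raises the barrier, counted from the reactant at its lowest located minimum, by 6.9 kcal/mol. I finish with the last functional: going from B3LYP-D3(BJ)/def2-SVP to PBE0-D3(BJ)/def2-TZVP//B3LYP-D3(BJ)/def2-SVP, in electronic energy in the gas phase, raises the barrier, counted from the reactant at its lowest located minimum, by 1.2 kcal/mol.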